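Which groups sit at the reacting atoms of `[CH2:7]=[CH:4][CH:8]=[CH2:5].CC(=O)[C:3](C)=[CH2:9]>>CC(=O)[C@:3]1(C)[CH2:5][CH:8]=[CH:4][CH2:7][CH2:9]1`? C3 carries a methyl group and an acetyl group. Its double-bond partner C9 is a methylene end, and C7 and C5 are the methylene ends of the other molecule. C4 and C8 each bear one hydrogen.

As drawn, from left to right, this step is a Diels-Alder reaction.

What stands on each side? On the left is the diene `[CH2:7]=[CH:4][CH:8]=[CH2:5]`, butadiene, an open chain of four carbons in which C7-C4 and C8-C5 are double bonds, linked through the single bond C4-C8. Beside it stands `[CH2:9]=[C:3](C)C(C)=O`, a ketone whose acetyl carbon is attached to C3, the inner carbon of the double bond C9-C3. On the right is one molecule, `CC(=O)[C@]1(C)CC=CCC1`, a cyclohexene.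

Which bonds are new, and which are gone? Two bonds form: C7-C9 joins one methylene end of the diene to the methylene end of the ketone, and C5-C3 joins the other methylene end to the carbon bearing the methyl and acetyl groups. C7-C4 drops to a single bond. C8-C5 drops to a single bond. C9-C3 drops to a single bond. C4-C8 rises to a double bond, the one double bond of the new ring of six atoms.

What sits at C3 on the product side? Its four neighbours are the methyl group, the acetyl group, C5 and C9, and the drawing fixes one configuration there.

The energies are electronic, in the gas phase; one set of geometries, optimised at B3LYP-D3(BJ)/def2-SVP, serves both levels; reaction energies are differences between the separate, relaxed molecules of the two sides. At B3LYP-D3(BJ)/def2-SVP this step's reaction energy is -42.7 kcal/mol; at B3LYP-D3(BJ)/def2-TZVP it is -34.9 kcal/mol, a shift of +7.8 kcal/mol. Among the 4,069 steps counted for this class, the median shift is +7.6 kcal/mol, with eight of ten between +5.0 kcal/mol and +8.9 kcal/mol; this step, one of those counted, lies inside that span. For a further step in this class, add 7.6 kcal/mol to its reaction energy at B3LYP-D3(BJ)/def2-SVP to estimate the one at B3LYP-D3(BJ)/def2-TZVP, give or take 2.6 kcal/mol, that span's farthest reach from its median; it is the shift's spread that the margin measures: how near either level comes to the true value is another matter. Worked on this step, -42.7 kcal/mol plus 7.6 kcal/mol makes -35.1 kcal/mol; the calculation at B3LYP-D3(BJ)/def2-TZVP has -34.9 kcal/mol; 0.2 kcal/mol apart, inside the margin. On the same geometries the more reliable ωB97M-V/def2-TZVP gives this step a reaction energy of -44.3 kcal/mol.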